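Which bonds must be broken and which made in the step `O=C(C(F)(F)F)[C:8]1=[C:10](Cl)[C:2](=[O:1])[C:7](=[O:5])[O:4]1>>[O+:5]#[C-:7].O=C(C(F)(F)F)[C:8](=[O:4])[C:10](Cl)=[C:2]=[O:1]`? As drawn, from left to right, this step is a loss of carbon monoxide from a furan-2,3-dione to an alpha-oxoketene. O4-C7 and C7-C2 are the two bonds that break; every bond of the products joins atoms already bonded in the reactant. The reactant `[O:5]=[C:7]1[O:4][C:8](C(=O)C(F)(F)F)=[C:10](Cl)[C:2]1=[O:1]` has a five-membered ring of O4, C7, C2, C10 and C8. In this ring, C7 carries the carbonyl oxygen O5 and stands between O4 and C2, and C2 carries the carbonyl oxygen O1. C10 bears the chlorine atom and is double-bonded to C8, which bears the trifluoroacetyl group. The two breaking bonds are the ones that hold C7 in the ring. C7 departs with O5 as `[C-:7]#[O+:5]`, drawn with a triple bond, a formal negative charge on C7 and a formal positive charge on O5. The remaining atoms open to the chain `[O:1]=[C:2]=[C:10](Cl)[C:8](=[O:4])C(=O)C(F)(F)F`. On that path, O4-C8 rises to a double bond, C10-C8 drops to a single bond, and C2-C10 rises to a double bond. C2 then stands between O1 and C10 as the central carbon of the ketene unit, and C8 is a ketone carbon bonded to the trifluoroacetyl carbon. The geometries are those optimised in the gas phase, and a solvent model enters by single-point energies on them; every barrier here is an electronic energy at B3LYP-D3(BJ)/def2-SVP; each barrier stands above the reactant at its lowest located minimum. This step's barrier stands at 33.2 kcal/mol in a conductor-like polarizable continuum model of acetonitrile and at 34.5 kcal/mol in the SMD (solvation model based on density) continuum model of acetonitrile; that makes a shift of +1.3 kcal/mol. Among the steps counted for the class, 368 in all, the median of the shifts is +1.2 kcal/mol, and +0.9 kcal/mol to +1.5 kcal/mol is the span of eight in ten; this step, itself counted, lies within that span. As for a further step of this class, the barrier in the SMD model of acetonitrile is estimated as the one in the conductor-like model of acetonitrile plus 1.2 kcal/mol, in most cases within 0.3 kcal/mol, the span's greatest distance from the median; what the margin covers is the shift's spread among the counted steps, not a model's error. Worked through for this step, 33.2 kcal/mol plus 1.2 kcal/mol equals 34.4 kcal/mol, while the SMD model of acetonitrile gives 34.5 kcal/mol, and that leaves 0.1 kcal/mol, inside the margin; with nothing added the gap would be 1.3 kcal/mol.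

How often such an estimate holds was counted on some computed cases of the class; for further cases it may hold less often.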